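`COC(=O)[C:8](C#N)=[N+:6]=[N-:7].CC[C:9]#[CH:1]`

The bonds change within a ring of five atoms at the saddle point: C8, N6 and N7 of the diazo compound, C9 and C1 of the alkyne. The diazo compound `COC(=O)[C:8](C#N)=[N+:6]=[N-:7]` carries a cyano group and a methyl ester group on C8, with N6 drawn cationic and the terminal N7 drawn anionic. The alkyne `CC[C:9]#[CH:1]` bears an ethyl group on C9 and a hydrogen on C1. In the product `CC[C:9]1=[CH:1][C@@:8](C#N)(C(=O)OC)[N:6]=[N:7]1` two new bonds close the ring: C8-C1 forms and N7-C9 forms. The substituted carbon of the alkyne is thereby joined to nitrogen, and the unsubstituted one to the carbon that holds the cyano and ester groups. Within the drawn structures C8-N6 drops to a single bond, and the triple bond of the alkyne becomes the ring's carbon-carbon double bond. The arrangement of the ester's carbonyl group relative to the reacting C8-N6 double bond is s-trans at the saddle point.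

The geometries of the saddle point and of the minima on both sides come from one optimisation, and the other levels are single points on these structures. As to conventions, the level is B3LYP-D3(BJ)/def2-SVP in the gas phase and the energies are given in electronic energy, unless something else is named; a barrier is counted from the separated molecules. Two matters are open. By how much does the barrier of this one step differ when another level is applied to the same set of structures? And what are the barriers themselves?

The shifts come first, taken with the same hybrid before the others. With the dispersion-free variant and its own basis set, in electronic energy in the gas phase, the change from B3LYP-D3(BJ)/def2-SVP to B3LYP/6-31G(d)//B3LYP-D3(BJ)/def2-SVP raises the barrier, counted from the separated molecules, by 5.0 kcal/mol. With the triple-zeta basis set, in electronic energy in the gas phase, the change from B3LYP-D3(BJ)/def2-SVP to B3LYP-D3(BJ)/def2-TZVP//B3LYP-D3(BJ)/def2-SVP raises the barrier, counted from the separated molecules, by 3.0 kcal/mol. Two further levels use that triple-zeta basis set. For the one, in electronic energy in the gas phase, the change from B3LYP-D3(BJ)/def2-SVP to M06-2X/def2-TZVP//B3LYP-D3(BJ)/def2-SVP raises the barrier, counted from the separated molecules, by 7.3 kcal/mol. For the other, in electronic energy in the gas phase, the change from B3LYP-D3(BJ)/def2-SVP to ωB97X-D/def2-TZVP//B3LYP-D3(BJ)/def2-SVP raises the barrier, counted from the separated molecules, by 7.6 kcal/mol.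

These statements concern this saddle point and these levels only; they carry no verdict on which value is to be taken as the barrier of the cycloaddition.

The barriers themselves come next, in the same order. The starting value is a barrier of 16.4 kcal/mol in electronic energy above the separated molecules at B3LYP-D3(BJ)/def2-SVP in the gas phase. The single points then yield a barrier of 21.3 kcal/mol in electronic energy above the separated molecules at B3LYP/6-31G(d)//B3LYP-D3(BJ)/def2-SVP in the gas phase. Next stands a barrier of 19.3 kcal/mol in electronic energy above the separated molecules at B3LYP-D3(BJ)/def2-TZVP//B3LYP-D3(BJ)/def2-SVP in the gas phase. The third single point returns a barrier of 23.7 kcal/mol in electronic energy above the separated molecules at M06-2X/def2-TZVP//B3LYP-D3(BJ)/def2-SVP in the gas phase. The series closes with a barrier of 24.0 kcal/mol in electronic energy above the separated molecules at ωB97X-D/def2-TZVP//B3LYP-D3(BJ)/def2-SVP in the gas phase.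

The reaction energies form a separate matter. At the level of the geometries the calculation gives a -40.6 kcal/mol reaction energy in electronic energy between the separate, relaxed molecules of the two sides at B3LYP-D3(BJ)/def2-SVP in the gas phase. The single points supply a -37.7 kcal/mol reaction energy in electronic energy between the separate, relaxed molecules of the two sides at B3LYP/6-31G(d)//B3LYP-D3(BJ)/def2-SVP in the gas phase. Then comes a -35.5 kcal/mol reaction energy in electronic energy between the separate, relaxed molecules of the two sides at B3LYP-D3(BJ)/def2-TZVP//B3LYP-D3(BJ)/def2-SVP in the gas phase. The next entry is a -37.6 kcal/mol reaction energy in electronic energy between the separate, relaxed molecules of the two sides at M06-2X/def2-TZVP//B3LYP-D3(BJ)/def2-SVP in the gas phase. The remaining level has a -41.0 kcal/mol reaction energy in electronic energy between the separate, relaxed molecules of the two sides at ωB97X-D/def2-TZVP//B3LYP-D3(BJ)/def2-SVP in the gas phase.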